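Question: for the addition `C[C:2]#[N+:1][O-:7].O=[N+]([O-])/[CH:9]=[CH:5]/C1CC1>>C[C:2]1=[N:1][O:7][C@H:9]([N+](=O)[O-])[C@H:5]1C1CC1`, how high is the barrier, how long are the two new bonds at the saddle point, and where on the path does that saddle point lie?

The forecaster thought at once of a dipole adding across a double bond to close a ring of five atoms. As drawn, the carbon, nitrogen and oxygen of `C[C:2]#[N+:1][O-:7]` stand in a row, with a methyl group on the carbon, and `O=[N+]([O-])/[CH:9]=[CH:5]/C1CC1` carries a nitro group on one alkene carbon and a cyclopropyl ring on the other. C2-C5 forms and O7-C9 forms, and the product `C[C:2]1=[N:1][O:7][C@H:9]([N+](=O)[O-])[C@H:5]1C1CC1` holds both in its new ring. Partner A is `C[C:2]#[N+:1][O-:7]`, which bears N1, C2 and O7, and partner B is `O=[N+]([O-])/[CH:9]=[CH:5]/C1CC1`, which bears C5 and C9.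

The forecaster reasoned that the nitro group on C9 would pull electron density out of the alkene. It reasoned that C5 should then be the point of nucleophilic attack, since negative charge arising at C9 could spread into the nitro group. The forecaster mistook C2 for the nucleophilic end of the dipole in this orientation, though in a nitrile oxide that end is the oxygen, and so it expected the carbon-carbon bond to be the more advanced of the two and the carbon-oxygen bond to be noticeably longer at the saddle point. The cyclopropyl and methyl groups were expected to alter little. On the barrier, the forecaster argued that the electronic part should be small, that bringing two molecules together would add an entropic penalty in free energy, and that putting oxygen on the nitro-bearing carbon would be the electronically less well matched orientation. On the position, the forecaster judged that long forming bonds with one of them clearly advanced should mean a central transition state.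

Now the geometry. The optimised saddle point has C2-C5 at 2.10 Å at the transition state. The forecast of 2.15 Å for C2-C5 came out 0.05 Å too long, which counts as a hit. The partner bond to oxygen comes next, and the same structure shows O7-C9 at 2.29 Å. For this second distance, the forecast of 2.55 Å for O7-C9 came out 0.26 Å too long. For scale, the path ends with C2-C5 at 1.52 Å at the product end of the path and O7-C9 at 1.38 Å.

The energies need a convention: what follows is free energy (harmonic, 1 M) at ωB97M-V/def2-TZVP on geometries from B3LYP-D3(BJ)/def2-SVP in the gas phase wherever nothing else is named, with each barrier counted from the separated molecules. A look at what each molecule pays to reach the saddle point comes before the barrier itself. In the calculation, the 20.2 kcal/mol of electronic energy to distort partner A, the 8.5 kcal/mol of electronic energy to distort partner B and the electronic interaction energy of -18.3 kcal/mol between them add up to the barrier of 10.4 kcal/mol in electronic energy above the separated molecules at B3LYP-D3(BJ)/def2-SVP in the gas phase. The frontier orbitals of the two molecules give a gap of 4.5 eV from the HOMO of partner A to the LUMO of partner B at B3LYP-D3(BJ)/def2-SVP, and in the opposite direction a gap of 8.5 eV from the HOMO of partner B to the LUMO of partner A at B3LYP-D3(BJ)/def2-SVP. The quantity that the question asks for is the free energy of activation, and the calculation finds a barrier in free energy (harmonic, 1 M) above the separated molecules at ωB97M-V/def2-TZVP//B3LYP-D3(BJ)/def2-SVP in the gas phase that comes to 25.6 kcal/mol. On that height, the blind forecast of 24.0 kcal/mol for the barrier in free energy (harmonic, 1 M) above the separated molecules at ωB97M-V/def2-TZVP//B3LYP-D3(BJ)/def2-SVP in the gas phase came out 1.6 kcal/mol too low, which counts as a hit. Beyond the saddle point the ring closes with a -33.6 kcal/mol reaction energy in free energy (harmonic, 1 M) between the separate, relaxed molecules of the two sides at ωB97M-V/def2-TZVP//B3LYP-D3(BJ)/def2-SVP in the gas phase.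

What remains is the place of the saddle point on the path, which is read from the bond orders; bond orders are Wiberg bond orders in the IAO basis, at B3LYP-D3(BJ)/def2-SVP. The path runs in one stage. For the carbon-carbon bond, C2-C5 has covered 37% of the way to its product bond order at the transition state, and for the bond to oxygen, O7-C9 has covered 22% of the way to its product bond order. On average the two forming bonds stand at 29% of their change in bond order. The bonds that are given up show a C5-C9 bond order of 1.51, a C2-N1 bond order of 2.08 and an N1-O7 bond order of 1.41. As to position, the blind forecast that the transition state would be central does not hold: the saddle point is early.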